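`c1ccc(Oc2cc[n:2][c:6]([N:4]=[N+:9]=[N-:7])c2)cc1`

One bond has to be made, N2-N7, which joins the pyridine nitrogen to the end nitrogen of the azide group and closes a ring, and no bond has to be broken. In the same step C6-N4 gains double-bond character. The whole change, with its labels, is `c1ccc(Oc2cc[n:2][c:6]([N:4]=[N+:9]=[N-:7])c2)cc1>>c1ccc(Oc2cc[n:2]3[n:7][n:9][n:4][c:6]3c2)cc1`.

The reactant, `[N-]=[N+]=Nc1cc(Oc2ccccc2)ccn1`, is a pyridine that carries two substituents, an azide group and a phenoxy group. With the labels in place it is `c1ccc(Oc2cc[n:2][c:6]([N:4]=[N+:9]=[N-:7])c2)cc1`. The azide group is a chain of three nitrogens: N4 is bonded to the ring carbon C6, N9 is the central atom with a formal positive charge, and N7 is the end atom with a formal negative charge. C6 is a direct ring neighbour of N2, so the path from N7 to N2 runs through N9, N4 and C6, all within one molecule. N2 bears no substituent. The phenoxy group, an unsubstituted benzene ring joined through oxygen, is attached to the ring carbon opposite N2, and one ring carbon bearing hydrogen lies between that position and C6. The three remaining carbons of the pyridine ring, that one included, each bear hydrogen.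

The product, `c1ccc(Oc2cc[n:2]3[n:7][n:9][n:4][c:6]3c2)cc1`, is an isomer of the reactant. It holds a six-membered ring and a five-membered ring that share one edge. The five-membered ring consists of four nitrogens and one carbon. Its atoms, in ring order, are N2, N7, N9, N4 and C6, and the shared edge runs between N2 and C6. All three nitrogens of the former azide chain are now ring atoms, and the product as drawn carries no formal charges. N2 now has three ring neighbours. The phenoxy group ends up on the same carbon of the six-membered ring, outside the new five-membered ring, with its oxygen link and its benzene ring as they were in the reactant.

57 reactions that we have computed ourselves make up a card of this reaction's class: each, as drawn, an azide-tetrazole ring closure, each with a path that joins its two ends; all of them start from a 2-azidopyridine with a group at position 4. Energies are electronic energies at ωB97M-V/def2-TZVP//B3LYP-D3(BJ)/def2-SVP in the gas phase; a barrier counts from the minimum at the reactant end of the path. From 19.7 kcal/mol to 20.4 kcal/mol run the middle eight tenths of the card's barriers; the median of all is 20.1 kcal/mol. The card's test on itself: each member is left out in turn and given the median of the others; the mean absolute error is 0.2 kcal/mol, and 100% of the estimates lie within two kcal/mol. Left out in its turn, this reaction is given 20.1 kcal/mol. The barrier from the calculation itself is 19.8 kcal/mol. That lies at the lower edge of the span of the card's middle eight tenths. The estimate is 0.3 kcal/mol too high; this miss is about as large as the card's mean error, 0.2 kcal/mol. At the saddle point, N2-N7 measures 1.97 Å to 1.99 Å in eight of ten of the card's reactions, 1.98 Å by the card's estimate and 1.99 Å in the calculation. By how far its bonds have changed, this is an early transition state.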